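Which bonds change between which atoms in this step, and where does its barrier stand in its class? Read off the drawing of `COC(=O)C[C:1]#[N+:3][S-:4].CC(C)(C)[C:6]#[CH:2]>>COC(=O)C[c:1]1[n:3][s:4][cH:2][c:6]1C(C)(C)C`, a methylene group bearing a methyl ester sits on C1, a tert-butyl group sits on C6, and a hydrogen sits on C2. As drawn, from left to right, this step is a 1,3-dipolar cycloaddition of a nitrile sulfide to an alkyne. The nitrile sulfide `COC(=O)C[C:1]#[N+:3][S-:4]` has C1 joined to N3 by a triple bond and N3 joined to S4, with the formal positive charge on N3 and the formal negative charge on S4. The alkyne `[CH:2]#[C:6]C(C)(C)C` is terminal, with a triple bond between C6 and C2. Two bonds form: C1-C6 joins the carbon of the nitrile sulfide to the alkyne carbon that bears the tert-butyl group, and S4-C2 joins sulfur to the alkyne carbon that bears hydrogen. C1-N3 and C6-C2, each drawn as a triple bond in its reactant, stand in the product as bonds of the ring. The product `COC(=O)Cc1nscc1C(C)(C)C` is a neutral five-membered ring in which nitrogen is bonded to sulfur. All barriers rest on electronic energies from B3LYP-D3(BJ)/def2-SVP; every barrier is taken from the separated molecules; the structures are the gas-phase ones throughout, and a solvent model is laid on them in single-point calculations. From the gas phase to a conductor-like polarizable continuum model of toluene this step's barrier goes from 10.3 kcal/mol to 12.1 kcal/mol; the shift with the change of medium is +1.8 kcal/mol. Across the 413 steps counted in this class, the median of the shifts is +1.3 kcal/mol, and +1.0 kcal/mol to +2.0 kcal/mol is the span of eight in ten; this step belongs to those counted and lies within that span. Where a further step of this class comes in, the class's rule gives that step's barrier in the conductor-like model of toluene as the one in the gas phase plus 1.3 kcal/mol, plus or minus 0.7 kcal/mol (so far does the span reach from its median); what the margin covers is the shift's spread among the counted steps, not a model's error; more than half of the median shift is margin here (0.7 kcal/mol of 1.3 kcal/mol): the direction carries to a further step, the size much less so. For the step at hand, 10.3 kcal/mol plus 1.3 kcal/mol gives 11.6 kcal/mol; the calculation in the conductor-like model of toluene gives 12.1 kcal/mol, and that leaves 0.5 kcal/mol, inside the margin; the barrier in the gas phase, left as it is, lies 1.8 kcal/mol from the value computed in the conductor-like model of toluene.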